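The alkyne `CC(=O)c1ccc([C:2]#[C:6]C)cc1` carries a 4-acetylphenyl group on C2, and the alkyne `C[C:6]#[C:2]CC#N` carries a cyanomethyl group there; both have a methyl group on C6. Diazomethane, `[CH2:4]=[N+:9]=[N-:8]`, adds to each: `[CH2:4]=[N+:9]=[N-:8].CC(=O)c1ccc([C:2]#[C:6]C)cc1>>CC(=O)c1ccc([C:2]2=[C:6](C)[N:8]=[N:9][CH2:4]2)cc1` and `[CH2:4]=[N+:9]=[N-:8].C[C:6]#[C:2]CC#N>>C[C:6]1=[C:2](CC#N)[CH2:4][N:9]=[N:8]1`. In both reactions C4-C2 and N8-C6 form, and a ring of five atoms closes. The varied group sits on C2, an atom that receives a new bond. In the 4-acetylphenyl member the benzene ring is joined directly to C2 and bears the acetyl group para to that link. In the cyanomethyl member a methylene stands between C2 and the cyano group.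

The forecaster pictured diazomethane as a nucleophilic dipole, which would respond to how electron-poor the alkyne is. The forecaster reasoned that the cyano group would withdraw only inductively across the methylene. It expected that alkyne to stay electron-rich and slow toward the dipole. The forecaster thought that the aryl ring would conjugate with the triple bond and that the acetyl group would lower the accepting orbital of the alkyne. The forecaster expected the 4-acetylphenyl member to have the lower barrier, and it guessed a size for the gap.

What follows is electronic energy at ωB97M-V/def2-TZVP on geometries from B3LYP-D3(BJ)/def2-SVP in the gas phase, with each barrier counted from the complex of the two partners, wherever nothing else is named. The blind forecast that the 4-acetylphenyl member would have the lower barrier does not hold: the barrier in electronic energy above the complex of the two partners at ωB97M-V/def2-TZVP//B3LYP-D3(BJ)/def2-SVP in the gas phase for the 4-acetylphenyl member, 22.1 kcal/mol, is higher than that for the cyanomethyl member, 20.9 kcal/mol. On the size of the gap, the blind forecast of 2.5 kcal/mol for the gap by which the 4-acetylphenyl member would lie below the other, both barriers taken in electronic energy above the complex of the two partners at ωB97M-V/def2-TZVP//B3LYP-D3(BJ)/def2-SVP in the gas phase, came out 3.7 kcal/mol too large. The barrier in electronic energy above the complex of the two partners at ωB97M-V/def2-TZVP//B3LYP-D3(BJ)/def2-SVP in the gas phase of the 4-acetylphenyl member lies 1.2 kcal/mol above that of the cyanomethyl member.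

The transition states come next. Bond orders are Wiberg bond orders in the IAO basis, at B3LYP-D3(BJ)/def2-SVP. The transition state is early in both members. For the forming bonds C4-C2 and N8-C6, the two members are about the same in the mean share of their change in bond order that the two forming bonds have made, the share of its change in bond order that C4-C2 has made and the share of its change in bond order that N8-C6 has made, all at the transition state. The evenness of their change is a separate matter: the synchronicity at the transition state of the 4-acetylphenyl member, 0.91, is larger than that at the transition state of the cyanomethyl member, 0.85. The path ends at the ring product, and the reaction energy in electronic energy between the minima at the two ends of the path at ωB97M-V/def2-TZVP//B3LYP-D3(BJ)/def2-SVP in the gas phase for the cyanomethyl member, -53.1 kcal/mol, is lower than that for the 4-acetylphenyl member, -51.9 kcal/mol. A second pair of barriers closes the comparison. The cyanomethyl member shows an 18.9 kcal/mol barrier in electronic energy above the complex of the two partners at B3LYP-D3(BJ)/def2-SVP in the gas phase for the cyanomethyl member. The 4-acetylphenyl member shows a 20.7 kcal/mol barrier in electronic energy above the complex of the two partners at B3LYP-D3(BJ)/def2-SVP in the gas phase for the 4-acetylphenyl member.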